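What sits on and next to the reacting atoms, as drawn? The step reads `O=c1o[cH:8][cH:3][cH:1][cH:9]1.CC(C)[C:5](C)=[CH2:2]>>CC(C)[C@:5]1(C)[C@H:9]2C(=O)O[C@H:8]([CH:3]=[CH:1]2)[CH2:2]1`.

The step drawn here, read from left to right, is a Diels-Alder reaction of a 2-pyrone with an alkene.

What are the two molecules on the left? The pyrone is a six-membered ring that holds one oxygen atom and a carbonyl group, and its four remaining ring carbons, C8, C3, C1 and C9, each carry one hydrogen. C8 is bonded to the ring oxygen, and C9 is bonded to the carbonyl carbon. The alkene has a methylene end, C2. Its other carbon, C5, bears a methyl group and an isopropyl group and carries no hydrogen.

Which bonds are new on the right? Two bonds form: C9-C5 and C8-C2. The methylene carbon is thus joined to the ring carbon next to the oxygen, and the carbon with the two alkyl groups to the ring carbon next to the carbonyl group.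

Which bonds are gone? No bond breaks outright. C5-C2 drops to a single bond, as do C3-C8 and C9-C1, and C1-C3 rises to a double bond.

What is the molecule on the right? It is one bicyclic lactone. C8 and C9 are its bridgeheads, linked by three two-atom bridges: C3 and C1, C2 and C5, and the ring oxygen with the carbonyl carbon. C5, C8 and C9 are stereocentres in the drawing.

A reaction energy here is the product side's energy less the reactant side's, taken between the separate, relaxed molecules of the two sides; throughout this class two molecules become one; energies, geometries and harmonic frequencies alike come from B3LYP-D3(BJ)/def2-SVP, gas phase; free energies are for ideal gases at 298.15 K, each species at 1 atm. The electronic reaction energy of this step, -23.4 kcal/mol, becomes -3.4 kcal/mol in free energy: the correction amounts to +20.0 kcal/mol. The entropy term alone comes to +16.6 kcal/mol: the product is one molecule where two moved and turned freely, and that motion is now vibration; zero-point energy and thermal enthalpy make up the other +3.4 kcal/mol of the correction. Over all 22,021 computed steps in which two molecules become one, whatever their class, none larger than 28 non-hydrogen atoms, the corrections have their median at +18.1 kcal/mol; +16.1 kcal/mol to +19.7 kcal/mol holds four in five; without a class to go by, the estimate is the electronic reaction energy plus 18.1 kcal/mol, give or take 2.0 kcal/mol. That count is mostly of cycloadditions, though, and a whole class of any kind can lie outside its margin, often at about 15 kcal/mol. Counting this class alone, 317 steps give a median correction of +18.8 kcal/mol, four in five between +18.1 kcal/mol and +19.5 kcal/mol; this step's own correction lies over that range. The finer rule puts the reaction energy in free energy of a further step of the class at its electronic reaction energy plus 18.8 kcal/mol, margin 0.7 kcal/mol, as far as that range reaches from the median; the margins told here describe the correction's spread, not the reaction energy's accuracy. On this step the coarser rule gives -5.3 kcal/mol against -3.4 kcal/mol computed: 1.9 kcal/mol apart, inside the coarser rule's margin of 2.0 kcal/mol. By the class's rule the estimate is -23.4 kcal/mol plus 18.8 kcal/mol, or -4.6 kcal/mol: a gap of 1.2 kcal/mol to the computed -3.4 kcal/mol, outside that rule's margin of 0.7 kcal/mol; here the class's rule comes nearer.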